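The groups on the reacting atoms can be read straight from the structures as drawn: `c1ccc([CH:7]=[N+:9]=[N-:3])cc1.FC(F)(F)[C:6]#[N:8]>>FC(F)(F)[C:6]1=[N:8][N:3]=[N:9][C@@H:7]1c1ccccc1`. The step drawn here, read from left to right, is a 1,3-dipolar cycloaddition of a diazo compound to a nitrile.

In `c1ccc([CH:7]=[N+:9]=[N-:3])cc1`, the diazo compound, a phenyl ring is attached at C7, and C7 also carries one hydrogen. C7 is double-bonded to N9, and N9 is double-bonded to the terminal nitrogen N3. N9 bears the formal positive charge and N3 the formal negative charge. In `FC(F)(F)[C:6]#[N:8]`, the nitrile, a trifluoromethyl group is attached at C6, and C6 is triple-bonded to the terminal nitrogen N8.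

The diazo compound offers C7 and N3 as its two reacting ends, with N9 between them. The nitrile offers its adjacent atoms C6 and N8. Carbon joins carbon and nitrogen joins nitrogen: the C7-C6 bond forms, and the N3-N8 bond forms. In the same step, C7-N9 drops to a single bond and C6-N8 drops to a double bond. N3-N9 is drawn as a double bond on both sides of the arrow. The phenyl ring and the trifluoromethyl group stay attached where they were, and the two formal charges are absent from the product as drawn.

What is new in `FC(F)(F)[C:6]1=[N:8][N:3]=[N:9][C@@H:7]1c1ccccc1` is a five-membered ring made up of C6, N8, N3, N9 and C7. C7 now bears the phenyl ring, its hydrogen, N9 and C6, all through single bonds, and it is drawn as a stereocentre of one configuration. C6 now bears the trifluoromethyl group, C7 and the double bond to N8.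

Gas phase, electronic energies, barriers from the separated molecules; the geometries come from B3LYP-D3(BJ)/def2-SVP. +3.3 kcal/mol: by so much this step's barrier moves from B3LYP-D3(BJ)/def2-SVP, 8.2 kcal/mol, to B3LYP-D3(BJ)/def2-TZVP, 11.5 kcal/mol. Eight of ten of the 51 steps of its class computed alike show a move between +2.4 kcal/mol and +7.0 kcal/mol, with a median of +3.3 kcal/mol: this step lies inside that span. A next step of this class computed alike: its barrier at B3LYP-D3(BJ)/def2-SVP plus the class's median, give or take 3.7 kcal/mol, is what to expect at B3LYP-D3(BJ)/def2-TZVP: it held in eight of ten or more of these steps. On this step itself 8.2 kcal/mol with the median added gives 11.5 kcal/mol, 0.0 kcal/mol from the 11.5 kcal/mol at B3LYP-D3(BJ)/def2-TZVP: within that allowance; taken as it is, the barrier at B3LYP-D3(BJ)/def2-SVP misses that at B3LYP-D3(BJ)/def2-TZVP by 3.3 kcal/mol; this step is itself among the 51 steps counted.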